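In `COC(C[C@:7](C)([CH3:1])[Se@:5](C)=[O:4])OC>>COC(C[C:7](C)=[CH2:1])OC.C[Se:5][OH:4]`, H1-O4 forms. H1-C1 breaks, and C7-Se5 breaks. The step drawn here, read from left to right, is a selenoxide syn elimination. In the reactant, Se5 carries a methyl group, C7 and O4, and the selenium-oxygen link is drawn double. The drawing gives Se5 a defined configuration. C7 is bonded to Se5, to C1, to another methyl group and to a methylene group, which is attached to a carbon bearing two methoxy groups. C1 is itself a methyl carbon, and H1 is one of its three hydrogens. H1 passes from C1 to O4. C7 parts from Se5, and C1-C7 rises to a double bond. One product, `[CH2:1]=[C:7](C)CC(OC)OC`, is an alkene with C1 as its methylene end. The other product, `C[Se:5][OH:4]`, has Se5 bonded to its methyl group and to O4, and O4 bears the former H1. The selenium-oxygen link is drawn single there. No structure was relaxed in a solvent model: each such model acts on the gas-phase geometries as they are; barriers are heights above the reactant at its lowest located minimum; barriers are told in electronic energy, at B3LYP-D3(BJ)/def2-SVP. For this step the calculation gives a barrier of 19.5 kcal/mol in the gas phase and of 19.8 kcal/mol in a conductor-like polarizable continuum model of acetonitrile, a shift of +0.3 kcal/mol with the change of medium. In the class as counted, 134 steps, this change of medium moves the barrier by +2.1 kcal/mol in the median; +0.8 kcal/mol to +3.0 kcal/mol covers eight of ten steps; this step belongs to those counted and lies below that span. When a further step of the class is taken up, add 2.1 kcal/mol to the value in the gas phase, and the result estimates that step's barrier in the conductor-like model of acetonitrile; the margin on that is 1.3 kcal/mol, the span's greatest distance from the median; that margin is on the change of medium alone; with 1.3 kcal/mol of margin on 2.1 kcal/mol, eight cases of ten share the sign of the shift, while its size runs from +0.8 kcal/mol to +3.0 kcal/mol. Taking this step as the case, 19.5 kcal/mol plus 2.1 kcal/mol is 21.6 kcal/mol, beside 19.8 kcal/mol computed in the conductor-like model of acetonitrile, so that 1.8 kcal/mol lies between the two, outside the margin; the barrier in the gas phase, left as it is, lies 0.3 kcal/mol from the value computed in the conductor-like model of acetonitrile: nearer than the rule's estimate. This step's gas-phase barrier is better taken from ωB97M-V/def2-TZVP, which on the same geometries gives 26.5 kcal/mol.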